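Notes to self on the acyl shift in `C=[C:5]([C:3](C)=[O:9])[C:4](C)=O`. The ring in which everything happens has four atoms: C5, C3, O9 and C4, and it is the ring of the reacting atoms at the saddle point. With labels the whole step is `C=[C:5]([C:3](C)=[O:9])[C:4](C)=O>>C=[C:5]=[C:3](C)[O:9][C:4](C)=O`.

Reading the reactant: C5 is the substituted alkene carbon and it carries two acetyl groups. One of them holds C3 and its carbonyl oxygen O9, the other holds the carbonyl carbon C4. In the product `C=[C:5]=[C:3](C)[O:9][C:4](C)=O` the acetyl group of C4 has moved from carbon to oxygen. C4-O9 forms. C4-C5 breaks. C3-C5 rises to a double bond, and C5 then stands in the middle of an allene. C3-O9 drops to a single bond, and O9 becomes the bridging oxygen of an ester group. Four bond changes, four ring atoms, one step.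

The saddle point and the minima on both sides of it were optimised at B3LYP-D3(BJ)/def2-SVP. Every other level below is a single point on those structures.

Questions I want answered here. How high is the barrier for this step at the level of the geometries? How many kilocalories does that number move when the level changes? And where does the product end of the path lie?

Convention for the energies: what follows is electronic energy at B3LYP-D3(BJ)/def2-SVP in the gas phase wherever nothing else is named, with each barrier counted from the minimum at the reactant end of the path.

For the climb itself the calculation gives a barrier in electronic energy above the minimum at the reactant end of the path at B3LYP-D3(BJ)/def2-SVP in the gas phase that comes to 55.4 kcal/mol. For the product end it gives a 22.1 kcal/mol reaction energy in electronic energy between the minima at the two ends of the path at B3LYP-D3(BJ)/def2-SVP in the gas phase.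

Now the same level with the dispersion term taken away. The calculation gives a barrier in electronic energy above the minimum at the reactant end of the path at B3LYP/def2-SVP//B3LYP-D3(BJ)/def2-SVP in the gas phase that comes to 54.6 kcal/mol, along with a 21.1 kcal/mol reaction energy in electronic energy between the minima at the two ends of the path at B3LYP/def2-SVP//B3LYP-D3(BJ)/def2-SVP in the gas phase. As for what the correction does, at B3LYP-D3(BJ)/def2-SVP, in electronic energy, the D3(BJ) dispersion term moves the barrier, counted from the minimum at the reactant end of the path, by 0.8 kcal/mol, which counts as about the same.

Next level in the series. Here the calculation gives a barrier in electronic energy above the minimum at the reactant end of the path at M06-2X/def2-TZVP//B3LYP-D3(BJ)/def2-SVP in the gas phase that comes to 58.6 kcal/mol. Set against B3LYP-D3(BJ)/def2-SVP, M06-2X/def2-TZVP//B3LYP-D3(BJ)/def2-SVP raises the barrier, counted from the minimum at the reactant end of the path, by 3.2 kcal/mol, both in electronic energy in the gas phase. The two ends of the path are separated there by a 19.3 kcal/mol reaction energy in electronic energy between the minima at the two ends of the path at M06-2X/def2-TZVP//B3LYP-D3(BJ)/def2-SVP in the gas phase.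

One level remains. The calculation gives a barrier in electronic energy above the minimum at the reactant end of the path at ωB97M-V/def2-TZVP//B3LYP-D3(BJ)/def2-SVP in the gas phase that comes to 57.3 kcal/mol and a 21.4 kcal/mol reaction energy in electronic energy between the minima at the two ends of the path at ωB97M-V/def2-TZVP//B3LYP-D3(BJ)/def2-SVP in the gas phase. Set against B3LYP-D3(BJ)/def2-SVP, ωB97M-V/def2-TZVP//B3LYP-D3(BJ)/def2-SVP raises the barrier, counted from the minimum at the reactant end of the path, by 2.0 kcal/mol, both in electronic energy in the gas phase.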